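Student: What exactly is "the barrier" of this step, when one saddle point can carry several numbers?

Tutor: Start with the bonds in `c1ccc([CH:1]=[N+:9]=[N-:7])cc1.c1coc(C[C:6]#[CH:2])n1>>c1ccc([C@H:1]2[N:9]=[N:7][C:6](Cc3ncco3)=[CH:2]2)cc1`: C1-C2 and N7-C6 are the two bonds that form. Nothing breaks outright as drawn. C1-N9 drops to a single bond, and C2-C6, a triple bond in the reactant, is a double bond in the product. C1 carries the phenyl ring, and C6 carries the methylene group that leads to the other ring. The atoms C1, C2, C6, N7 and N9 end up in a ring of five.

The step drawn here, read from left to right, is a 1,3-dipolar cycloaddition of a diazo compound to an alkyne.

Now let us keep that one saddle point fixed and ask three things of it. How high does it lie? What happens to the number as we move from one kind of energy to the next? And where does the count begin?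

We need a convention before any number: unless the sentence names something else, read every energy as electronic energy at ωB97M-V/def2-TZVP on geometries from B3LYP-D3(BJ)/def2-SVP in the gas phase and every barrier as measured from the separated molecules. On that footing the step faces a barrier that comes to 15.5 kcal/mol above the separated molecules, in electronic energy at ωB97M-V/def2-TZVP//B3LYP-D3(BJ)/def2-SVP in the gas phase.

Let us walk through the kinds of energy one at a time. The next entry is a barrier that comes to 16.3 kcal/mol above the separated molecules, in electronic energy with zero-point energy at ωB97M-V/def2-TZVP//B3LYP-D3(BJ)/def2-SVP in the gas phase. Then comes a barrier that comes to 16.1 kcal/mol above the separated molecules, in enthalpy at ωB97M-V/def2-TZVP//B3LYP-D3(BJ)/def2-SVP in the gas phase. The calculation continues with a barrier that comes to 28.1 kcal/mol above the separated molecules, in free energy (harmonic, 1 atm) at ωB97M-V/def2-TZVP//B3LYP-D3(BJ)/def2-SVP in the gas phase. Beside it stands a barrier that comes to 26.2 kcal/mol above the separated molecules, in free energy (harmonic, 1 M) at ωB97M-V/def2-TZVP//B3LYP-D3(BJ)/def2-SVP in the gas phase.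

One new term enters here. The treatment of low modes after Grimme gives each vibration an entropy between that of a harmonic oscillator and that of a free rotor, closer to the rotor the softer the vibration, while zero-point energy and enthalpy stay harmonic. With this treatment the step has a barrier that comes to 29.7 kcal/mol above the separated molecules, in free energy (low modes after Grimme, 1 atm) at ωB97M-V/def2-TZVP//B3LYP-D3(BJ)/def2-SVP in the gas phase. The other standard state gives a barrier that comes to 27.9 kcal/mol above the separated molecules, in free energy (low modes after Grimme, 1 M) at ωB97M-V/def2-TZVP//B3LYP-D3(BJ)/def2-SVP in the gas phase.

Up to here, every count has begun at the separated molecules. The two partners can also form a complex, and that offers a second place to begin. Counted from there, the step has a barrier that comes to 20.5 kcal/mol above the complex of the two partners, in electronic energy at ωB97M-V/def2-TZVP//B3LYP-D3(BJ)/def2-SVP in the gas phase. The low-mode treatment from the same zero comes out as a barrier that comes to 21.6 kcal/mol above the complex of the two partners, in free energy (low modes after Grimme, 1 atm) at ωB97M-V/def2-TZVP//B3LYP-D3(BJ)/def2-SVP in the gas phase.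

How far apart do the two zeros lie? Counted from the complex of the two partners the barrier in electronic energy at B3LYP-D3(BJ)/def2-SVP in the gas phase is 7.0 kcal/mol higher than counted from the separated molecules. The depth of the complex is no sharp number here: in a double-zeta basis close partners borrow each other's basis functions, and that lowers both the complex and the transition state by a few kcal/mol against the separated molecules.

Finally, where does the step lead? The path shows a reaction energy that comes to -43.8 kcal/mol between the minima at the two ends of the path, in electronic energy at B3LYP-D3(BJ)/def2-SVP in the gas phase. It also shows a reaction energy that comes to -49.8 kcal/mol between the minima at the two ends of the path, in electronic energy at ωB97M-V/def2-TZVP//B3LYP-D3(BJ)/def2-SVP in the gas phase.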